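In `CC(=O)c1ccc(-[c:1]2[n:4][s:7][c:8](=O)[o:3]2)cc1>>CC(=O)c1ccc([C:1]#[N+:4][S-:7])cc1.O=[C:8]=[O:3]` the bonds C1-O3 and S7-C8 break, the ring comes apart at these two places, and no bond forms between atoms that were unconnected in the reactant. The reactant is one neutral molecule with no formal charges, and its reacting part is a five-membered ring of three heteroatoms and two carbons: C1 is joined to N4, N4 to S7, S7 to C8, C8 to O3, and O3 back to C1. C8 carries a carbonyl oxygen outside the ring and has S7 and O3 as its ring neighbours. C1 has N4 and O3 as its ring neighbours and carries the one substituent on the ring other than that oxygen, a benzene ring. On this benzene ring an acetyl group stands para to the bond to C1. N4, S7 and O3 carry no group of their own. One product is carbon dioxide, in which C8 is doubly bonded to O3 and to its carbonyl oxygen. The other is an open chain that ends in S7: C1 is triple-bonded to N4, N4 bears a formal positive charge, and S7, now bonded to N4 alone, bears a formal negative charge.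

This reaction's class has a card (a summary in numbers, counted over reactions of one class), which rests on 30 reactions of our own computing; each is, as drawn, a loss of carbon dioxide from a 1,3,4-oxathiazol-2-one to a nitrile sulfide; these reactions all start from a 1,3,4-oxathiazol-2-one with an aryl, hetaryl, alkyl or substituted alkyl group at position 5. The setting: electronic energy, ωB97M-V/def2-TZVP//B3LYP-D3(BJ)/def2-SVP, the gas phase; a barrier is measured from the minimum at the reactant end of the path. The card's barriers: median 42.1 kcal/mol; eight in ten from 38.6 kcal/mol to 43.3 kcal/mol. Tried on its own members, each left out in turn, the median of the others misses the calculated barrier by 1.7 kcal/mol on the mean; 70% of these estimates lie within two kcal/mol. The other members' median gives this reaction 42.0 kcal/mol. The calculation on this reaction itself puts the barrier at 42.1 kcal/mol. That lies inside the span of the card's middle eight tenths. At 0.1 kcal/mol too low, the estimate's miss is smaller than the card's mean error of 1.7 kcal/mol. At the saddle point, for C1-O3 eight of ten of the card's reactions have 2.01 Å to 2.05 Å, the card estimates 2.04 Å, and the calculation gives 2.04 Å; for S7-C8 eight of ten of the card's reactions have 2.18 Å to 2.25 Å, the card estimates 2.21 Å, and the calculation gives 2.21 Å.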